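`C[C:8]([O:3][CH2:6][CH3:5])=[O:7]`

Let us start with the ring of six atoms in which everything happens: H5, C5, C6, O3, C8 and O7. We draw the ester `C[C:8]([O:3][CH2:6][CH3:5])=[O:7]` and walk around it. The ethyl group hangs on O3 through C6, and its outer carbon C5 carries H5. On the other side of C8 stands the carbonyl oxygen O7. If H5 reaches O7, the ring closes at the saddle point.

Now we follow the bonds. H5-O7 forms. H5-C5 breaks, and C6-O3 breaks. C5-C6 rises to a double bond, which leaves us ethene, `C=C`. O3-C8 rises to a double bond, while C8-O7 drops to a single bond. The two oxygens swap their roles, and what leaves with the hydrogen is acetic acid, `CC(=O)O`.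

That much we read from the drawing. What the drawing leaves open are two questions. How high is the climb to this saddle point? And how does that one figure depend on the method that we ask, when the geometries stay as they are?

Before any energy goes on the board, we fix our convention: the level is M06-2X/def2-TZVP//B3LYP-D3(BJ)/def2-SVP in the gas phase and the energies are given in electronic energy, unless something else is named; a barrier is counted from the reactant at its lowest located minimum.

For the ester, the calculation then finds a 55.0 kcal/mol barrier in electronic energy above the reactant at its lowest located minimum at M06-2X/def2-TZVP//B3LYP-D3(BJ)/def2-SVP in the gas phase.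

Next we set the other methods beside it: keeping the structures of the saddle point and of the minima on both sides as B3LYP-D3(BJ)/def2-SVP gave them, the barrier in electronic energy above the reactant at its lowest located minimum in the gas phase is 48.8 kcal/mol at B3LYP-D3(BJ)/def2-SVP, 48.1 kcal/mol at B3LYP-D3(BJ)/def2-TZVP, 55.9 kcal/mol at M06-2X/def2-SVP, 53.4 kcal/mol at ωB97X-D/def2-SVP and 55.0 kcal/mol at M06-2X/def2-TZVP.

We go through the shifts one at a time, each against the method of the geometry itself. With the functional kept and the basis changed, going from B3LYP-D3(BJ)/def2-SVP to B3LYP-D3(BJ)/def2-TZVP//B3LYP-D3(BJ)/def2-SVP, in electronic energy in the gas phase, moves the barrier, counted from the reactant at its lowest located minimum, by 0.7 kcal/mol, which counts as about the same.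

With the basis kept and the functional changed, going from B3LYP-D3(BJ)/def2-SVP to M06-2X/def2-SVP//B3LYP-D3(BJ)/def2-SVP, in electronic energy in the gas phase, raises the barrier, counted from the reactant at its lowest located minimum, by 7.1 kcal/mol.

For the remaining functional, going from B3LYP-D3(BJ)/def2-SVP to ωB97X-D/def2-SVP//B3LYP-D3(BJ)/def2-SVP, in electronic energy in the gas phase, raises the barrier, counted from the reactant at its lowest located minimum, by 4.6 kcal/mol.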